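`Fc1ccc([CH2:10]/[CH:9]=[CH:4]\[CH:6]=[CH:5]/[CH:8]=[CH2:7])cc1>>Fc1ccc(/[CH:10]=[CH:9]/[CH:4]=[CH:6]\[CH:5]=[CH:8]/[CH3:7])cc1`

`FC(F)[CH2:10]/[CH:9]=[CH:4]\[CH:6]=[CH:5]/[CH:8]=[CH2:7]>>FC(F)/[CH:10]=[CH:9]/[CH:4]=[CH:6]\[CH:5]=[CH:8]/[CH3:7]`

The two reactions drawn here belong to one class: read from left to right, each is a [1,7]-sigmatropic hydrogen shift.

One change separates the two structures: the group on C10, a 4-fluorophenyl ring in the 4-fluorophenyl member and a difluoromethyl group in the difluoromethyl member. Everything else in the drawings is shared. Each reactant is a heptatriene, an open chain of seven carbons running C10, C9, C4, C6, C5, C8, C7. C10 is a saturated end carrying H10, one further hydrogen and the varied group; C7 is a methylene end. Double bonds stand at C9-C4, C6-C5 and C8-C7. In both members the H10-C10 bond breaks and the H10-C7 bond forms: H10 passes from one end of the chain to the other. Along the chain, C10-C9, C4-C6 and C5-C8 each rise to a double bond, and C9-C4, C6-C5 and C8-C7 each drop to a single bond. The varied group sits directly on C10, an atom that loses its bond to H10. In the 4-fluorophenyl member the fluorine stands para to the ring carbon bonded to C10; in the difluoromethyl member both fluorines sit on the carbon bonded to C10. Each product is again a conjugated triene, now with a methyl end at C7 and the varied group on the alkene carbon C10.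

All barriers here are electronic energies from one level, B3LYP-D3(BJ)/def2-SVP; gaps of 1.0 kcal/mol or less are left uncalled; the zero of both barriers is the reactant at its lowest located minimum; both media use one set of geometries, optimised in the gas phase.

For the 4-fluorophenyl member the barrier in the gas phase is 18.2 kcal/mol, for the difluoromethyl member it is 21.8 kcal/mol: the 4-fluorophenyl member has the lower barrier, by 3.6 kcal/mol.

The barriers in a conductor-like polarizable continuum model of acetonitrile are 18.9 kcal/mol for the 4-fluorophenyl member and 22.2 kcal/mol for the difluoromethyl member; the gap is 3.3 kcal/mol, and the lower barrier is the 4-fluorophenyl member's.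

Going from the gas phase to the conductor-like model of acetonitrile, the barrier of the 4-fluorophenyl member moves by +0.7 kcal/mol, that of the difluoromethyl member by +0.4 kcal/mol; with its sign, as the difluoromethyl member's barrier less the 4-fluorophenyl member's, the gap reads +3.6 kcal/mol and then +3.3 kcal/mol: a move of 0.3 kcal/mol.

With 164 pairs of 66 reactions of this class counted, the sizes of the moves have these medians: 0.5 kcal/mol for a barrier, 0.1 kcal/mol for a gap; for eight of ten gaps the move is 0.5 kcal/mol or less; counted over the 102 pairs whose gap is called in the gas phase: the same order in the conductor-like model of acetonitrile in 95, the other order in none, too close to call in 7; this pair is one of those counted.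

With a further pair of the class in view, the estimate of the gap in the conductor-like model of acetonitrile is the gap in the gas phase, to within 0.5 kcal/mol in eight cases of ten; a barrier by itself moves by 0.5 kcal/mol in the median, at least twice as far as a gap (0.1 kcal/mol); these numbers are on the change of medium alone, not on how true the continuum model is.

The gap of this pair moves by 0.3 kcal/mol, which lies within the 0.5 kcal/mol that covers eight cases of ten; the pair's order holds: the 4-fluorophenyl member has the lower barrier in the gas phase and in the conductor-like model of acetonitrile.

How often such an estimate holds was counted on some computed cases of the class; for further cases it may hold less often.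

With the geometries unchanged, a better level, ωB97M-V/def2-TZVP, gives gas-phase barriers of 25.2 kcal/mol for the 4-fluorophenyl member and 28.3 kcal/mol for the difluoromethyl member.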